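`COC(=O)[CH:9]=[N+:7]=[N-:2].C[C:1](C)=[N:6]CC#N`

Two new bonds have to be made here, C9-C1 and N2-N6, and the whole change is written in `COC(=O)[CH:9]=[N+:7]=[N-:2].C[C:1](C)=[N:6]CC#N>>COC(=O)[C@H:9]1[N:7]=[N:2][N:6](CC#N)[C:1]1(C)C`. The step drawn here, read from left to right, is a 1,3-dipolar cycloaddition of a diazo compound to an imine. Take the drawing apart atom by atom. In the diazo compound, C9 carries one hydrogen and the methyl ester group, and it is double-bonded to N7, the middle nitrogen of the chain. N7 has the formal positive charge, and N2, the end nitrogen, has the formal negative charge. In the imine, C1 carries two methyl groups and is double-bonded to N6, and N6 carries a methylene group with the cyano group on it. To make the new ring, C9 has to bond to C1 and N2 has to bond to N6. C9-N7 drops to a single bond in the product, and C1-N6 drops to a single bond as well. The ring then holds five atoms: C9, N7, N2, N6 and C1. The ester stays outside it on C9, the two methyl groups stay on C1, and the methylene group with its cyano group stays on N6.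

The drawing leaves open how high the pass is and where it stands on the way. For the numbers below, energies are given in electronic energy at B3LYP-D3(BJ)/def2-SVP in the gas phase, unless something else is named, and a barrier is counted from the complex of the two partners. For the bonds, bond orders are Wiberg bond orders in the IAO basis.

The pairs of atoms to watch are C9 with C1 and N2 with N6. At 25% of the stretch of the path in which the bonds change the electronic energy at B3LYP-D3(BJ)/def2-SVP in the gas phase is 25.8 kcal/mol above the complex of the two partners, with C9-C1 at 2.30 Å (bond order 0.22), N2-N6 at 2.25 Å (0.17). Where does the transition state for making C9-C1 and N2-N6 lie? The transition state lies at 43% of the stretch of the path in which the bonds change. How high is the transition state that joins C9 to C1 and N2 to N6? In the calculation, the climb comes out as a barrier of 29.7 kcal/mol in electronic energy above the complex of the two partners at B3LYP-D3(BJ)/def2-SVP in the gas phase. Beside it, the calculation gives a barrier of 31.9 kcal/mol in electronic energy above the complex of the two partners at ωB97M-V/def2-TZVP//B3LYP-D3(BJ)/def2-SVP in the gas phase. How far have the forming bonds C9-C1 and N2-N6 come at that point? The two forming bonds have made 41% of their change in bond order at the transition state, on average: by that measure (under 40% early, over 60% late) it is central; where it lies on the way, in per cent of the stretch, is another measure. The carbonyl group on C9 stands s-trans in that structure, with its oxygen on the side of its bond to C9 away from the double bond C9-N7.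

Beyond the transition state, the same two pairs are read again, C9 with C1 and N2 with N6. At 74% of the stretch of the path in which the bonds change the electronic energy at B3LYP-D3(BJ)/def2-SVP in the gas phase is 15.7 kcal/mol above the complex of the two partners, with C9-C1 at 1.69 Å (bond order 0.86), N2-N6 at 1.78 Å (0.75). At 74% of that stretch the path is not yet at its end: the energy there lies 20.1 kcal/mol above the minimum at the product end of the path. The step has a reaction energy of -4.4 kcal/mol in electronic energy between the minima at the two ends of the path at B3LYP-D3(BJ)/def2-SVP in the gas phase.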